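Which bonds change in the step `C[C:1]#[N+:8][S-:3].C[C:9]1=[CH:2]CCCC1=O>>C[C:1]1=[N:8][S:3][C@@H:2]2CCCC(=O)[C@:9]12C`, and what barrier does the calculation give for it? On the left, `C[C:1]#[N+:8][S-:3]` is an open chain of four heavy atoms: a methyl group sits on C1, C1 is triple-bonded to N8, and N8 is bonded to S3, the end of the chain. N8 carries the formal positive charge and S3 the formal negative charge. The other molecule, `C[C:9]1=[CH:2]CCCC1=O`, is a ketone with a six-membered ring. Its ring double bond joins C9 and C2. C9 bears a methyl group and is bonded directly to the carbonyl carbon. C2 bears one hydrogen and is bonded to a ring methylene group, and three methylene groups lie in a row between C2 and the carbonyl carbon. As drawn, from left to right, this step is a 1,3-dipolar cycloaddition of a nitrile sulfide to an alkene.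

C1 and S3 stand at the two ends of the three-atom unit C1, N8, S3, and the two alkene carbons lie opposite them. Two bonds form. C1-C9 forms between the nitrile carbon and the alkene carbon that bears the methyl group, and S3-C2 forms between sulfur and the alkene carbon that bears hydrogen. C1-N8 drops from a triple to a double bond, and C9-C2 drops to a single bond. No bond breaks as drawn. The product holds a new five-membered ring, fused to the six-membered ring. Both formal charges are gone. C1 now bears its methyl group, a double bond to N8 and a single bond to C9. C9 is a quaternary carbon, and C2 keeps its hydrogen and now bears S3.

Geometries from B3LYP-D3(BJ)/def2-SVP; on them electronic energies in the gas phase, barriers from the complex of the two partners. From the separated molecules this step's barrier at B3LYP/def2-SVP reads 12.7 kcal/mol; they first bind to a complex 4.2 kcal/mol below them, and from that complex the barriers here are counted. The depth of the complex is no sharp number here: in a double-zeta basis close partners borrow each other's basis functions, and that lowers both the complex and the transition state by a few kcal/mol against the separated molecules. From B3LYP/def2-SVP to B3LYP-D3(BJ)/def2-SVP this step's barrier goes from 16.9 kcal/mol to 13.0 kcal/mol: by -3.9 kcal/mol. Among the 667 steps of its class computed alike the median move is -2.7 kcal/mol; between -3.8 kcal/mol and -1.2 kcal/mol lie eight of ten: this step lies under the lower end of that span. For a next step of this class computed alike: add the class's median to the barrier at B3LYP/def2-SVP and allow for 1.5 kcal/mol: in eight of ten or more of these steps the sum lay that near the barrier at B3LYP-D3(BJ)/def2-SVP. For this step too the sum came within the allowance: 14.2 kcal/mol, 1.2 kcal/mol from its barrier at B3LYP-D3(BJ)/def2-SVP; the allowance is the longer of the span's two sides, so a step beyond the span's nearer end can still lie within the allowance; with nothing added the two barriers lie 3.9 kcal/mol apart; this step is itself among the 667 steps counted.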